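`C=C[C:5]#[N+:6][O-:7].COC(=O)[C:4](Cl)=[CH2:3]`

Five atoms carry the whole change at the saddle point: C3, C4, C5, N6 and O7 form the ring of reacting atoms, with the ester carbonyl group s-cis to the C3-C4 double bond. Three of them come from `C=C[C:5]#[N+:6][O-:7]`, where C5 bears a vinyl group, is drawn with a triple bond to the positively charged N6, and N6 in turn holds the negatively charged O7. The other two come from `[CH2:3]=[C:4](Cl)C(=O)OC`, in which the methylene carbon C3 is double-bonded to C4, the carbon that carries both the chlorine atom and the methyl ester group. The labelled equation is `C=C[C:5]#[N+:6][O-:7].COC(=O)[C:4](Cl)=[CH2:3]>>C=C[C:5]1=[N:6][O:7][C@@:4](Cl)(C(=O)OC)[CH2:3]1`.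

Read from the drawn structures, two bonds form: C5-C3 is a new bond, and O7-C4 closes the heterocycle. The link C5-N6 drops to a double bond, and C3-C4 drops to a single bond. The product `C=CC1=NO[C@@](Cl)(C(=O)OC)C1` is a five-membered heterocycle in which the oxygen atom is attached to the carbon bearing chlorine and ester, while the vinyl group remains outside the ring.

The saddle point and the minima on both sides were optimised at B3LYP-D3(BJ)/def2-SVP in the gas phase; the other levels enter as single points on those structures. Two questions are then open. How high is the barrier at each level? By how much does each of the other levels differ from the geometry's own?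

A word on convention is needed at this point: energies are given in electronic energy at B3LYP-D3(BJ)/def2-SVP in the gas phase, unless something else is named, and a barrier is counted from the separated molecules. For the addition of the two molecules, with the saddle point and the minima on both sides kept as optimised at B3LYP-D3(BJ)/def2-SVP, the barrier in electronic energy above the separated molecules in the gas phase comes to 5.2 kcal/mol at B3LYP-D3(BJ)/def2-SVP, 7.6 kcal/mol at PBE0-D3(BJ)/def2-TZVP and 9.8 kcal/mol at ωB97X-D/def2-SVP.

The reaction energies belong to a separate paragraph. The geometry's own level yields a reaction energy in electronic energy between the separate, relaxed molecules of the two sides at B3LYP-D3(BJ)/def2-SVP in the gas phase that comes to -43.8 kcal/mol. Next comes a reaction energy in electronic energy between the separate, relaxed molecules of the two sides at PBE0-D3(BJ)/def2-TZVP//B3LYP-D3(BJ)/def2-SVP in the gas phase that comes to -47.8 kcal/mol. The third entry is a reaction energy in electronic energy between the separate, relaxed molecules of the two sides at ωB97X-D/def2-SVP//B3LYP-D3(BJ)/def2-SVP in the gas phase that comes to -49.4 kcal/mol.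

There remain the differences in barrier, taken in the same order of levels. In electronic energy in the gas phase, the change from B3LYP-D3(BJ)/def2-SVP to PBE0-D3(BJ)/def2-TZVP//B3LYP-D3(BJ)/def2-SVP raises the barrier, counted from the separated molecules, by 2.4 kcal/mol. In electronic energy in the gas phase, the change from B3LYP-D3(BJ)/def2-SVP to ωB97X-D/def2-SVP//B3LYP-D3(BJ)/def2-SVP raises the barrier, counted from the separated molecules, by 4.5 kcal/mol.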